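Start at the reactant end of the path, where every bond stands as drawn in the two molecules: `CCC(=O)[N-:4][N+:1](C)=[CH2:3]` and `OC[C:8]#[CH:7]`. The whole step reads `CCC(=O)[N-:4][N+:1](C)=[CH2:3].OC[C:8]#[CH:7]>>CCC(=O)[N:4]1[N:1](C)[CH2:3][CH:7]=[C:8]1CO`.

In the first molecule a chain of three atoms, N4, N1 and C3, runs through the middle. N4 bears the negative charge and the propanoyl group, N1 bears the positive charge and a methyl group, and C3 is the methylene end, tied to N1 by a double bond. In the second molecule, C7 is the open end of a triple bond and holds its one hydrogen, while C8 carries the hydroxymethyl group.

Now look across the arrow. The drawn product holds a five-membered ring. Two bonds form, C3-C7 and N4-C8. C3-N1 drops to a single bond. C7-C8 stands as a double bond in the product, where the alkyne had a triple bond. N1 and N4 keep the bond between them, and their formal charges are gone. The hydroxymethyl group stays on C8 and the propanoyl group stays on N4. C7 now sits between C3 and C8.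

As drawn, from left to right, this step is a 1,3-dipolar cycloaddition of an azomethine imine to an alkyne.

To put numbers on this step, two conventions come in. What follows is electronic energy at B3LYP-D3(BJ)/def2-SVP in the gas phase, with each barrier counted from the complex of the two partners, wherever nothing else is named. Also, by bond order is meant the Wiberg bond order in the IAO basis, by charge the IAO charge.

The atoms to watch from here on are C3 and C7 at one side of the new ring, and N4 and C8 at the other. Where does the transition state lie? The transition state comes at 27% of the stretch of the path in which the bonds change. The two gaps to read there are C3 to C7 and N4 to C8. 27% into the stretch of the path in which the bonds change, the electronic energy at B3LYP-D3(BJ)/def2-SVP in the gas phase stands at 4.9 kcal/mol above the complex of the two partners; C3-C7 is 2.31 Å long (bond order 0.26), N4-C8 is 2.43 Å long (0.17).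

How high is the climb? The calculation puts it at a 4.9 kcal/mol barrier at B3LYP-D3(BJ)/def2-SVP in the gas phase, in electronic energy, above the complex of the two partners. The same climb comes out as a 7.0 kcal/mol barrier at ωB97M-V/def2-TZVP//B3LYP-D3(BJ)/def2-SVP in the gas phase, in electronic energy, above the complex of the two partners.

How far have the bond changes come at that transition state? Judged by how far the bond changes have come at the transition state, 20% on average (under 40% early, over 60% late), the transition state is early; the per cent of the stretch says where it lies on the way, which is another measure.

Do C3-C7 and N4-C8 change together or one after the other? Along the path C3-C7 changes before N4-C8. Where along the stretch does each of the two stand at the midpoint of its change? C3-C7 has made half of its change by 43% of the stretch of the path in which the bonds change, and N4-C8 has made half of its change by 60% of that stretch.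

Now take C3-C7 and N4-C8 once more. 97% into the stretch of the path in which the bonds change, the electronic energy at B3LYP-D3(BJ)/def2-SVP in the gas phase stands at 55.2 kcal/mol below the complex of the two partners; C3-C7 is 1.53 Å long (bond order 0.99), N4-C8 is 1.59 Å long (0.93). The path goes on beyond the point at 97% of that stretch: the energy there is still 14.9 kcal/mol above the minimum at the product end of the path. For the step as a whole, the calculation gives a -70.1 kcal/mol reaction energy at B3LYP-D3(BJ)/def2-SVP in the gas phase, in electronic energy, between the minima at the two ends of the path.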